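What happens at the labelled atoms of the step `CC[CH:6]=[C:9]=O.C1C[CH:8]=[CH:5]1>>CC[C@@H:6]1[C:9](=O)[C@H:5]2CC[C@@H:8]12`?

In the ketene `CC[CH:6]=[C:9]=O`, C6 carries an ethyl group and one hydrogen, and C9 carries the oxygen; in the cyclobutene `[CH:8]1=[CH:5]CC1`, C8 and C5 each carry one hydrogen and a methylene group of the ring. The step drawn here, read from left to right, is a [2+2] cycloaddition of a ketene with an alkene to a cyclobutanone.

C6 and C9 are the two carbons of the ketene's adjacent double bonds, and C8 and C5 are the two carbons of the ring double bond. Two bonds form, C6-C8 and C9-C5. C6-C9 drops to a single bond. C5-C8 drops to a single bond as well. No bond between two atoms is lost outright. The product `CC[C@@H:6]1[C:9](=O)[C@H:5]2CC[C@@H:8]12` is one molecule, a bicyclic ketone in which a new four-membered ring shares the edge C5-C8 with the four-membered ring of the cyclobutene. It is drawn with defined stereochemistry at C6, C5 and C8, and the ethyl group now stands on the ring carbon C6.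

Both reaction energies are taken between the separate, relaxed molecules of the two sides, the reactant side's energy being taken off the product side's; the level is B3LYP-D3(BJ)/def2-SVP in the gas phase, for geometries and harmonic frequencies too; throughout this class two molecules become one; 298.15 K, every species an ideal gas at 1 atm. In electronic energy the reaction energy is -32.6 kcal/mol, in free energy -15.7 kcal/mol: this step's correction comes to +16.9 kcal/mol. By itself the entropy term is +13.6 kcal/mol: of two molecules' translation and rotation only one molecule's is left in the product; zero-point energy and thermal enthalpy make up the other +3.3 kcal/mol of the correction. Over 22,021 computed steps of every class in which two molecules become one (up to 28 non-hydrogen atoms), the median correction is +18.1 kcal/mol, four in five from +16.1 kcal/mol to +19.7 kcal/mol; for a similar step of a class not counted here: add 18.1 kcal/mol to its electronic reaction energy; margin 2.0 kcal/mol. That count is mostly of cycloadditions, though, and a whole class of any kind can lie outside its margin, often at about 15 kcal/mol. Narrowed to this class (85 counted steps) the median correction is +17.1 kcal/mol and four in five fall between +16.0 kcal/mol and +18.3 kcal/mol; this step's own correction lies inside that range. The class's rule gives a further step's reaction energy in free energy as its electronic reaction energy plus 17.1 kcal/mol, give or take 1.2 kcal/mol, as far as that range reaches from the median; what the margin covers is the correction's spread, not the error of a reaction energy. Worked on this step, the rule by the count of molecules gives -14.5 kcal/mol; computed: -15.7 kcal/mol; 1.2 kcal/mol apart, inside the count's margin of 2.0 kcal/mol. The class's rule, worked likewise: -32.6 kcal/mol plus 17.1 kcal/mol gives -15.5 kcal/mol, 0.2 kcal/mol from the computed -15.7 kcal/mol, inside the class's margin of 1.2 kcal/mol; of the two the class's rule lands nearer.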